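`C[CH:4]1C[C:3]1(C)[N:6]=[C:5]=O`

Reading the drawing: C3 carries a methyl group and the isocyanate nitrogen N6, its ring neighbour C4 carries a methyl group and one hydrogen, and the remaining corner of the cyclopropane is a methylene carbon: `C[CH:4]1C[C:3]1(C)[N:6]=[C:5]=O>>C[CH:4]1C[C:3]2(C)[C:5](=O)[N:6]12`. What changes in this step is this: a carbon-carbon bond forms, a carbon-nitrogen bond forms, a carbon-carbon bond breaks and a carbon-nitrogen double bond becomes a single bond; the class of this step holds steps that start from one molecule, taken from a public data set and computed anew, that share one pattern of such changes with it. In the steps of one class the same bonds change and the same ones share an atom; the members have at most 10 non-hydrogen atoms.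

The reactant is one molecule, a cyclopropane whose two substituted carbons are neighbours. The isocyanate group is attached to C3 through N6, and its central carbon C5 is double-bonded to N6 and to oxygen. C3-C4 breaks, and the cyclopropane opens. C3-C5 forms, which puts the isocyanate carbon directly on C3. C4-N6 forms, and N6-C5 drops to a single bond. At the saddle point the reacting atoms C3, C5, N6 and C4 form a ring of four atoms.

The product is a fused bicycle with two new rings: a three-membered ring of C3, C5 and N6, and a four-membered ring of C3, the methylene carbon, C4 and N6, the two sharing the edge between C3 and N6. N6 now bears three carbons, and C5 is a ring carbonyl carbon. C3 bears its methyl group, the methylene carbon, C5 and N6, and C4 bears its methyl group, its hydrogen, the methylene carbon and N6.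

One level throughout, B3LYP-D3(BJ)/def2-SVP, gas phase, geometries and harmonic frequencies included; in this class one molecule passes through the saddle point; each barrier is taken from the minimum at the reactant end of the path. Vibrations keep half a quantum each even at absolute zero: the zero-point energy; its change on the way to the saddle point goes into the barrier. In electronic energy the barrier is 81.5 kcal/mol, with zero-point energy 79.4 kcal/mol: this step's correction comes to -2.1 kcal/mol. In the 99 steps counted for this class the median correction is -2.4 kcal/mol, four in five from -3.3 kcal/mol to -1.5 kcal/mol; this step's correction lies inside that range. An estimate for a further step of the class: its electronic barrier with 2.4 kcal/mol taken off, give or take 0.9 kcal/mol; at least four counted steps in five bear that out. On this step the rule predicts 79.1 kcal/mol, the calculation finds 79.4 kcal/mol, 0.3 kcal/mol away, inside the margin.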